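The bonds to be made and broken are read from the labelled atoms of the reaction as drawn, `O=[C:6]=[CH:1]Cl.COC(=O)OC[CH:5]=[O:3]>>COC(=O)OC[C@H:5]1[C@@H:1](Cl)[C:6](=O)[O:3]1`. As drawn, from left to right, this step is a [2+2] cycloaddition of a ketene with a carbonyl compound to a beta-lactone. Two bonds form, C1-C5 and C6-O3, and each joins an atom of one reactant to an atom of the other. The carbon bearing the chlorine meets the aldehyde carbon, and the central ketene carbon meets the aldehyde oxygen. Among the bonds that change, none breaks outright. C1-C6 drops to a single bond, and C5-O3 drops to a single bond.

One reactant is the ketene `O=[C:6]=[CH:1]Cl`. As drawn, C6 carries two double bonds, one to C1 and one to an oxygen atom that bears no label. C1 carries a chlorine atom and a hydrogen atom. The other reactant is the aldehyde `COC(=O)OC[CH:5]=[O:3]`. Its carbonyl carbon C5 carries a hydrogen atom and a methylene group, and O3 is the carbonyl oxygen. The methylene group is bonded to one oxygen atom of a methyl carbonate group, so this group stands next to a reacting atom and holds none of the labelled atoms itself. Neither reactant carries a formal charge.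

The product `COC(=O)OC[C@@H:5]1[O:3][C:6](=O)[C@@H:1]1Cl` holds a four-membered ring. Going round this ring one meets C5, C1, C6 and O3, and O3 is bonded back to C5. C1 now has four single bonds, to chlorine, hydrogen, C5 and C6. C5 also has four single bonds, to hydrogen, the methylene group, C1 and O3. The unlabelled oxygen stays on C6 as a carbonyl oxygen, which makes O3 and C6 the ester linkage of a cyclic ester. The chlorine atom therefore stands on the ring carbon beside this carbonyl carbon, and the methylene group with its carbonate stands on the ring carbon bonded to O3. The product is drawn with a defined configuration at both C1 and C5, two centres that are new to the drawn structures.

Counted from the complex of the two partners, the energies are electronic, at B3LYP-D3(BJ)/def2-SVP in the gas phase; how far a bond has come is measured by the share made of its change in Wiberg bond order from end to end of the path. 20.8 kcal/mol is the barrier, -29.9 kcal/mol the reaction energy. At the saddle point C1-C5 measures 2.19 Å (bond order 0.33) and C6-O3 measures 1.90 Å (bond order 0.34). There the two forming bonds have come 33% of their way on the mean; in its class, 342 steps computed alike, the median is 34% and eight of ten lie between 29% and 41%: this step lies inside that span. Cut in two at their median reaction energy, -30.7 kcal/mol, these steps part so: the more downhill half has its saddle points at a median of 32%, the other half at 36%: in this class the two halves do not part clearly; this step is of the less downhill half. Three classes, computed alike and ordered by their median reaction energies, each with that median and, behind it, the median of how far the bonds have come at its saddle points: 120 steps of the kind an epoxidation of an alkene by a peracid (the Prilezhaev reaction): -52.6 kcal/mol, 28%; this step's own class, 342 steps: -30.7 kcal/mol, 34%; 284 steps of the kind a four-electron ring opening of a 1-azetine: -6.2 kcal/mol, 46%.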